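Start with what sits on the reacting atoms. In `COC(=O)C[C:4]#[N+:6][S-:5]`, C4 carries a methylene group that leads on to the methyl ester group, and C4 is joined by a triple bond to N6, drawn with a formal positive charge. N6 in turn bears S5, a terminal sulfur with a formal negative charge. In `FC(F)(F)[C:9]#[CH:2]`, the triple bond runs between C9, which carries the trifluoromethyl group, and C2, which carries one hydrogen. The right side is one neutral molecule, `COC(=O)C[c:4]1[n:6][s:5][cH:2][c:9]1C(F)(F)F`. As drawn, from left to right, this step is a 1,3-dipolar cycloaddition of a nitrile sulfide to an alkyne.

Two new bonds stand on the product side. C4-C9 forms between the carbon of the nitrile sulfide and the alkyne carbon with the trifluoromethyl group. S5-C2 forms between the sulfur and the alkyne carbon with the hydrogen. These two links close a five-membered ring that runs C4, N6, S5, C2, C9. C4-N6 and C9-C2 are triple bonds on the left and ring bonds on the right. The formal charges drawn on N6 and S5 are gone from the product.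

A reaction energy is the difference between the separate, relaxed molecules of the two sides; the geometries come from B3LYP-D3(BJ)/def2-SVP and stay the same at both levels; the energies are electronic, in the gas phase. The reaction energy of this step is -81.8 kcal/mol at B3LYP/def2-SVP, -90.5 kcal/mol at B3LYP-D3(BJ)/def2-SVP; that is a shift of -8.7 kcal/mol. In this class, with 396 steps counted, the shift has a median of -8.8 kcal/mol, eight of ten from -10.6 kcal/mol to -7.0 kcal/mol; among those counted, this step lies inside that span. On a further step of the class, take 8.8 kcal/mol off the value at B3LYP/def2-SVP, and the result estimates that step's reaction energy at B3LYP-D3(BJ)/def2-SVP, allowing 1.8 kcal/mol, as far as that span reaches from the median; such a margin covers the move from one level to the other and says nothing of the error left at the second. On this step: -81.8 kcal/mol less 8.8 kcal/mol gives -90.6 kcal/mol, against -90.5 kcal/mol at B3LYP-D3(BJ)/def2-SVP; the difference, 0.1 kcal/mol, is inside the margin.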